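Bonds to make and break in `C[Si](C)(C)[C:1]1=[CH:3][CH2:9][C:5](=[O:2])[CH2:6]1>>C[Si](C)(C)[C:1]([CH:3]=[CH2:9])=[CH2:6].[C-:5]#[O+:2]`: C9-C5 and C6-C5 break, and no pair of atoms that starts unbonded ends up bonded. Everything else that changes is a bond order. C9-C3 rises to a double bond, C1-C6 rises to a double bond, C3-C1 drops to a single bond, and C5-O2 rises to a triple bond.

Walk around the ring as drawn to keep the atoms straight. It is a five-membered ring: C1 carries the trimethylsilyl group and has its double bond to C3, C3 carries one hydrogen and is joined to the methylene carbon C9, C9 is joined to the carbonyl carbon C5, and the methylene carbon C6 links C5 back to C1. So both ring bonds of C5 go. With both gone, C5 and O2 leave as carbon monoxide, drawn with a formal minus on C5 and a formal plus on O2. What remains is an open chain of four carbons, C6, C1, C3, C9 in that order, with a methylene at each end: the diene `[CH2:9]=[CH:3][C:1](=[CH2:6])[Si](C)(C)C`. C1 and C3 are double-bonded in the ring and single-bonded in the chain. No hydrogen moves: C9 and C6 keep two each and C3 keeps its one. The silicon stays on C1, an inner carbon of the diene, and no bond of the trimethylsilyl group changes. The two bonds to break are different as drawn: C6 is attached to the silicon-bearing C1, C9 to C3, which carries hydrogen.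

What does this loss of carbon monoxide cost at the saddle point?

No structure was relaxed in a solvent: each number there rests on single points at the gas-phase geometries and is set against the gas phase; energies are electronic, at B3LYP-D3(BJ)/def2-SVP, the barrier counted from the minimum at the reactant end of the path; 0.5 kcal/mol or less counts as about the same. For taking C5 and O2 out of the ring the calculation gives a barrier of 53.3 kcal/mol in the gas phase. The conductor-like model raises the barrier by 2.3 kcal/mol in acetonitrile and raises it by 1.3 kcal/mol in toluene. SMD raises the barrier by 4.1 kcal/mol in acetonitrile and raises it by 3.3 kcal/mol in toluene. Between the conductor-like model and SMD the barrier differs most for toluene: by 2.0 kcal/mol, SMD's being the higher. Charges are IAO charges. The labelled atoms are C1, C3, C9, C5 and C6 of the ring as drawn, with the carbonyl oxygen O2: at them C9-C5 and C6-C5 break, C9-C3 and C1-C6 rise to double bonds, C3-C1 drops to a single bond, and C5-O2 rises to a triple bond. The labelled atoms bear 0.41 e less charge, whatever its sign, at the transition state than at the reactant end of the path. In every 100 steps computed alike whose labelled atoms bear over 0.10 e less charge, signs aside, at the transition state, acetonitrile in the conductor-like model lowers the barrier in 31, raises it in 34 and leaves it about the same in 35: this step belongs to the 34 with the higher barrier; in SMD acetonitrile raises this step's barrier.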